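`C/[N:5]=[N+:7](\C)[N-:9]C.O=[N+]([O-])[CH:2]=[CH2:4]>>C[N:5]1[N:7](C)[N:9](C)[C@@H:2]([N+](=O)[O-])[CH2:4]1`

`C/[N:5]=[N+:7](\C)[N-:9]C.N#CC[CH:2]=[CH2:4]>>C[N:5]1[N:7](C)[N:9](C)[C@H:2](CC#N)[CH2:4]1`

The two reactions shown share their class: either one, taken from left to right as drawn, is a 1,3-dipolar cycloaddition of an azimine to an alkene.

Both the nitro member and the cyanomethyl member have on the left-hand side the same azimine, a chain of three nitrogen atoms N5, N7 and N9, each carrying a methyl group, drawn with a double bond between N5 and N7, a positive formal charge on N7 and a negative one on N9. Beside it stands an alkene whose double bond joins C2 to the methylene end C4. On the right-hand side of each reaction there is one molecule, in which a ring of five atoms runs N5, N7, N9, C2, C4. That ring holds two bonds that the left-hand side lacks: N5-C4 and N9-C2. Of the drawn double bonds, N5-N7 drops to a single bond, and so does C4-C2; the formal charges on N7 and N9 are gone. The one group changed is the substituent on C2. In the nitro member it is the nitro group, its nitrogen bonded directly to C2 on either side of the arrow. In the cyanomethyl member it is the cyanomethyl group, attached to C2 through its methylene carbon, with the cyano group one atom removed from C2 on either side.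

A reaction energy is, for both members, the difference between the separate, relaxed molecules of the two sides, left-hand side subtracted from right-hand side; the structures of reactants and products were optimised once, at B3LYP-D3(BJ)/def2-SVP, and their harmonic frequencies come from that level too; only the kind of energy changes; level and medium stay B3LYP-D3(BJ)/def2-SVP and the gas phase; a difference of 1.0 kcal/mol or less is too close to call; above that, the lower reaction energy is the more negative or less positive one; zero-point correction means adding, for each molecule, the energy that its harmonic vibrations keep at absolute zero. Taken in electronic energy, the reaction energy is -36.9 kcal/mol in the nitro member's case and -34.4 kcal/mol in the cyanomethyl member's; the nitro member's reaction energy is the lower of the two, by 2.5 kcal/mol. The nitro member's reaction energy in the zero-point-corrected energy amounts to -32.6 kcal/mol, the cyanomethyl member's to -30.1 kcal/mol: a difference of 2.5 kcal/mol, and the nitro member lies lower. Run the cyanomethyl member's reaction forwards and the nitro member's backwards, on paper: the energy of that exchange is the cyanomethyl member's reaction energy less the nitro member's. On going from electronic energy to the zero-point-corrected energy the reaction energy of the nitro member shifts by +4.3 kcal/mol, the one of the cyanomethyl member by +4.3 kcal/mol: the difference stays at +2.5 kcal/mol, the same to the tenth. From 222 reactions of this class 300 pairs were formed and counted: the median shift of a reaction energy is 4.7 kcal/mol in size, the median change of a difference 0.2 kcal/mol; eight in ten differences change by 0.4 kcal/mol or less; 235 pairs can be ranked in electronic energy, and in the zero-point-corrected energy the ranking is unchanged in 228, reversed in none and lost, as too close, in 7; the pairs counted for the class include this pair. For a pair of the class that was not counted, the difference in the zero-point-corrected energy can be put equal to the one in electronic energy, a rule that is off by 0.4 kcal/mol or less eight times out of ten; of the 235 ranked pairs the ranking survives in 228; a difference changes by 0.2 kcal/mol in the median, a reaction energy on its own shifts by 4.7 kcal/mol: at least twice as much; what is measured is the change of the kind of energy, not the error of the harmonic treatment. The rule holds exactly here: the difference is the same to the tenth at both settings; the nitro member stays the lower member, in electronic energy and in the zero-point-corrected energy.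

How often such an estimate holds was counted on some computed cases of the class; for further cases it may hold less often.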